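The ethoxy member is drawn as `CCO[C:3]1=[CH:8][C@@H:2](c2ccccc2)[S:9](=O)(=O)[CH2:5]1>>CCO[C:3](/[CH:8]=[CH:2]\c1ccccc1)=[CH2:5].O=[S:9]=O`, and the trifluoroacetyl member as `O=C(C(F)(F)F)[C:3]1=[CH:8][C@H:2](c2ccccc2)[S:9](=O)(=O)[CH2:5]1>>O=C(C(F)(F)F)[C:3](/[CH:8]=[CH:2]\c1ccccc1)=[CH2:5].O=[S:9]=O`. The pair shown is made of two reactions of a single class: from left to right as drawn, a cheletropic loss of sulfur dioxide from a 3-sulfolene to a diene each time.

Both members start from a single molecule, a five-membered ring that holds one sulfur atom with two oxygens on it and carries a phenyl group. In ring order, S9 is bonded to C2, C2 to C8, C8 to C3 by a double bond, C3 to C5, and C5 back to S9; the phenyl group stands on C2. The right-hand side of both members holds two molecules: sulfur dioxide, made of S9 and its two oxygens, and an open-chain diene built on C2, C8, C3 and C5. The bonds C2-S9 and C5-S9 break, and the ring is gone. C2-C8 rises to a double bond, as does C3-C5, and C8-C3 drops to a single bond. The one group that is changed stands on C3: an ethoxy group, bonded through its oxygen, in the ethoxy member, and a trifluoroacetyl group, bonded through its carbonyl carbon, in the trifluoroacetyl member. On the left-hand side, this group sits on a ring atom whose bonds to C8 and C5 both change, and C5 is one of the two carbons bonded to S9. On the right-hand side, the group is on C3 of the diene, between the C3-C5 double bond and the C8-C3 single bond.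

A reaction energy is, for both members, the difference between the separate, relaxed molecules of the two sides, left-hand side subtracted from right-hand side; the same structures, those optimised at B3LYP-D3(BJ)/def2-SVP, are used at both levels; the four reaction energies are electronic energies, computed for the gas phase; which member has the lower, that is the more negative, reaction energy is said only for differences above 1.0 kcal/mol. At B3LYP/def2-SVP the ethoxy member shows a reaction energy of 2.1 kcal/mol, the trifluoroacetyl member one of 3.7 kcal/mol; the ethoxy member's reaction energy is the lower of the two, by 1.6 kcal/mol. The ethoxy member has a reaction energy of 9.4 kcal/mol at B3LYP-D3(BJ)/def2-SVP, the trifluoroacetyl member one of 11.5 kcal/mol: the ethoxy member is lower in reaction energy by 2.1 kcal/mol. The difference, the trifluoroacetyl member's reaction energy less the ethoxy member's, is itself a reaction energy: that of a formal exchange, the trifluoroacetyl member's reaction run forwards and the ethoxy member's run backwards. From B3LYP/def2-SVP to B3LYP-D3(BJ)/def2-SVP, +7.3 kcal/mol is the shift of the ethoxy member's reaction energy and +7.8 kcal/mol that of the trifluoroacetyl member's; with its sign, the difference is +1.6 kcal/mol before and +2.1 kcal/mol after the change, 0.5 kcal/mol apart. In this class, where 397 pairs of 293 reactions are counted, the median shift of a reaction energy is 7.8 kcal/mol in size, the median change of a difference 0.3 kcal/mol; eight in ten differences change by 0.9 kcal/mol or less; a lower member can be named at B3LYP/def2-SVP in 300 pairs: at B3LYP-D3(BJ)/def2-SVP the same member is lower in 284, the other in none, and the call is too close in 16; this pair was itself counted. For one more pair from the class, the difference at B3LYP-D3(BJ)/def2-SVP can be put equal to the one at B3LYP/def2-SVP, a rule that is off by 0.9 kcal/mol or less eight times out of ten; the lower member stays the lower in 284 of 300 pairs that can be ranked; one reaction energy alone shifts by 7.8 kcal/mol in the median, at least double the 0.3 kcal/mol of a difference; whether either level is right in itself, these counts do not say. The rule, applied to this pair, misses by 0.5 kcal/mol, within the 0.9 kcal/mol allowed; and the ethoxy member keeps the lower reaction energy from B3LYP/def2-SVP to B3LYP-D3(BJ)/def2-SVP.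

How often such an estimate holds was counted on some computed cases of the class; for further cases it may hold less often.

With the geometries unchanged, a better level, ωB97M-V/def2-TZVP, gives reaction energies of +19.0 kcal/mol for the ethoxy member and +19.0 kcal/mol for the trifluoroacetyl member. By those values the two reaction energies are too close to rank.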